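`Fc1ccc([C:4]#[N+:2][CH2-:8])cc1.COC(=O)C[C:1]#[CH:7]>>COC(=O)C[C:1]1=[CH:7][C:4](c2ccc(F)cc2)=[N:2][CH2:8]1`

`[CH:4]#[N+:2][CH2-:8].COC(=O)C[C:1]#[CH:7]>>COC(=O)C[C:1]1=[CH:7][CH:4]=[N:2][CH2:8]1`

One class holds both reactions shown: taken from left to right as drawn, either one is a 1,3-dipolar cycloaddition of a nitrile ylide to an alkyne.

The same alkyne stands on the left-hand side of the 4-fluorophenyl member and of the hydrogen member: its triple bond joins C7, which carries a hydrogen atom, to C1, which carries a methylene group bound to a methyl ester group. Its partner on the left-hand side is a nitrile ylide, a chain of C4, N2 and C8 in which C4 is triply bonded to N2, N2 bears a positive formal charge, and C8, a methylene end, bears a negative one. The right-hand side of each reaction is a single molecule, a five-membered ring of C1, C7, C4, N2 and C8 that bears no formal charges. Two bonds form, the same two in both members: C4-C7 and C8-C1. C7-C1, a triple bond on the left-hand side, is a double bond on the right-hand side, and the triple bond from C4 to N2 is a double bond there too. The one group that is changed is the substituent on C4: a 4-fluorophenyl group in the 4-fluorophenyl member, a hydrogen atom in the hydrogen member. On both sides of each reaction it sits on C4, an atom of the new bond C4-C7. In the 4-fluorophenyl group, one ring carbon is bound to C4, and the fluorine atom stands on the ring carbon opposite that one.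

Which member has the lower, that is the more negative, reaction energy is said only for differences above 1.0 kcal/mol; a reaction energy is, for both members, the difference between the separate, relaxed molecules of the two sides, left-hand side subtracted from right-hand side; neither the kind of energy nor the medium changes: each number is an electronic reaction energy in the gas phase; the structures of reactants and products were optimised once, at B3LYP-D3(BJ)/def2-SVP, and both levels use them.

The 4-fluorophenyl member has a reaction energy of -93.4 kcal/mol at M06-2X/def2-TZVP, the hydrogen member one of -92.7 kcal/mol; the two differ by 0.7 kcal/mol: too close to call.

At ωB97M-V/def2-TZVP, -98.2 kcal/mol is computed as the reaction energy of the 4-fluorophenyl member, -97.1 kcal/mol as that of the hydrogen member; the 4-fluorophenyl member's reaction energy is the lower of the two, by 1.1 kcal/mol.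

The difference, the hydrogen member's reaction energy less the 4-fluorophenyl member's, is itself a reaction energy: that of a formal exchange, the hydrogen member's reaction run forwards and the 4-fluorophenyl member's run backwards.

As the level changes, the 4-fluorophenyl member's reaction energy shifts by -4.8 kcal/mol, the hydrogen member's by -4.4 kcal/mol; the difference reads +0.7 kcal/mol at M06-2X/def2-TZVP and +1.1 kcal/mol at ωB97M-V/def2-TZVP and so changes by 0.4 kcal/mol.

The count for this class covers 330 pairs built from 305 reactions: signs aside, the median is 4.7 kcal/mol for a reaction energy's shift and 0.2 kcal/mol for a difference's change, and 0.5 kcal/mol bounds the change in eight pairs out of ten; of 187 pairs with a lower member at M06-2X/def2-TZVP, that member is still the lower at ωB97M-V/def2-TZVP in 174, the other one in none, and the call is too close in 13; this pair is one of the pairs counted for the class.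

Given a further pair from this class, no correction is applied: the difference at M06-2X/def2-TZVP is taken over at ωB97M-V/def2-TZVP, and eight times out of ten that misses by 0.5 kcal/mol or less; in 174 of the 187 ranked pairs the lower member stays the same; single reaction energies are shifted at least twice as much, 4.7 kcal/mol against 0.2 kcal/mol in the median; agreement between the two settings is counted; the accuracy of either level is a separate matter.

In this pair the difference changes by 0.4 kcal/mol, within the rule's 0.5 kcal/mol; no ranking can be given at M06-2X/def2-TZVP; at ωB97M-V/def2-TZVP the 4-fluorophenyl member is the lower.

How often such an estimate holds was counted on some computed cases of the class; for further cases it may hold less often.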